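`C/[CH:7]=[CH:9]/[CH:8]=[CH2:1].CO/[CH:2]=[CH:6]/C=O`

What does swapping the methyl group on C7 of the diene for a nitro group do to this ring closure?

Start with the drawing: `C/[CH:7]=[CH:9]/[CH:8]=[CH2:1].CO/[CH:2]=[CH:6]/C=O>>CO[C@H:2]1[C@@H:7](C)[CH:9]=[CH:8][CH2:1][C@@H:6]1C=O`. Two bonds form in this step, C1-C6 and C7-C2, and the reacting atoms make a ring of six atoms. The diene `[CH2:1]=[CH:8]/[CH:9]=[CH:7]/C` carries its methyl group on C7, which is itself a reacting atom. The other diene terminus, C1, bears no group. On the dienophile `CO/[CH:2]=[CH:6]/C=O`, a methoxy group sits on C2 and a formyl group on C6. The nitro member uses the diene `[CH2:1]=[CH:8]/[CH:9]=[CH:7]/[N+](=O)[O-]`, with the nitro group on that same atom C7, and nothing else in the drawing differs.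

The forecaster reasoned that the methyl diene would be electron-rich and only weakly activated, and that pairing C1 with C6 would be mismatched. In the nitro diene it expected the roles to reverse. It thought C1 would then be the most electrophilic carbon and C6 the most nucleophilic one. The forecaster concluded that this matched pairing would give the nitro member the lower barrier, and it guessed a size for the gap.

For the energies that now come in, unless the sentence names something else, read every energy as electronic energy at ωB97M-V/def2-TZVP on geometries from B3LYP-D3(BJ)/def2-SVP in the gas phase and every barrier as measured from the separated molecules. On the direction of the effect, the blind forecast that the nitro member would have the lower barrier holds: the barrier in electronic energy above the separated molecules at ωB97M-V/def2-TZVP//B3LYP-D3(BJ)/def2-SVP in the gas phase for the nitro member, 20.1 kcal/mol, is lower than that for the methyl member, 25.1 kcal/mol. The blind forecast of 6.0 kcal/mol for the gap by which the nitro member would lie below the other, both barriers taken in electronic energy above the separated molecules at ωB97M-V/def2-TZVP//B3LYP-D3(BJ)/def2-SVP in the gas phase, came out 1.0 kcal/mol too large, which counts as a hit. Stated from one member to the other, the barrier in electronic energy above the separated molecules at ωB97M-V/def2-TZVP//B3LYP-D3(BJ)/def2-SVP in the gas phase of the nitro member lies 5.0 kcal/mol below that of the methyl member.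

Now look inside each transition state. Bond orders are Wiberg bond orders in the IAO basis and charges are IAO charges, at B3LYP-D3(BJ)/def2-SVP. Begin at the atom that carries the changed group, C7, and ask how far its bond to C2 has come. The share of its change in bond order that C7-C2 has made at the transition state of the nitro member, 31%, is smaller than that at the transition state of the methyl member, 48%. Then turn to the bare terminus of the diene and its bond C1-C6. The share of its change in bond order that C1-C6 has made at the transition state of the methyl member, 34%, is smaller than that at the transition state of the nitro member, 44%. Placed on the path, the transition state of the methyl member is central, while the transition state of the nitro member is early.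

The charges come next, beginning on the atom with the changed group: the charge on C7 at the transition state of the methyl member, -0.10 e, is more positive than that at the transition state of the nitro member, -0.14 e. Its partner across the forming bond is C2, and there the charge on C2 at the transition state of the nitro member, 0.13 e, is more positive than that at the transition state of the methyl member, 0.10 e. On the formyl-bearing carbon, the charge on C6 at the transition state of the methyl member, -0.25 e, is more negative than that at the transition state of the nitro member, -0.22 e.

At the end of the step, with the ring closed, the reaction energy in electronic energy between the separate, relaxed molecules of the two sides at ωB97M-V/def2-TZVP//B3LYP-D3(BJ)/def2-SVP in the gas phase for the methyl member, -36.1 kcal/mol, is higher than that for the nitro member, -38.1 kcal/mol. For a second look at the two barriers, the barrier in electronic energy above the separated molecules at B3LYP-D3(BJ)/def2-SVP in the gas phase for the nitro member, 12.5 kcal/mol, is lower than that for the methyl member, 18.8 kcal/mol.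

Does the barrier go along with the share of its change that C1-C6 has made at the transition state?

In this pair the lower barrier in electronic energy above the separated molecules at ωB97M-V/def2-TZVP//B3LYP-D3(BJ)/def2-SVP in the gas phase goes with the larger share of its change in bond order that C1-C6 has made at the transition state.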